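`FC(F)(F)c1cccc([C@@H:8]2[N:9]=[C:3](C(F)(F)F)[CH2:4]2)c1`

How far has the bond C4-C8 stretched when this ring reaches its saddle point? The step as drawn is `FC(F)(F)c1cccc([C@@H:8]2[N:9]=[C:3](C(F)(F)F)[CH2:4]2)c1>>FC(F)(F)c1cccc(/[CH:8]=[N:9]\[C:3](C(F)(F)F)=[CH2:4])c1`. As drawn, from left to right, this step is a four-electron ring opening of a 1-azetine.

The reactant is a four-membered ring holding one nitrogen. Reading the labels, C3 carries a trifluoromethyl group, C8 carries a hydrogen and an aryl ring with its own trifluoromethyl group, and C4 is a methylene unit between them. C4-C8 breaks. C3-N9 drops to a single bond, C4-C3 rises to a double bond, and N9-C8 rises to a double bond.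

What has to be known first is the length of the breaking bond. The optimised structures place C4-C8 at 1.57 Å at the reactant end of the path, then C4-C8 at 2.15 Å at the transition state. Length alone leaves open what the electrons are doing, and a sceptic wants that answered too. Here, by bond order is meant the Wiberg bond order in the IAO basis, by charge the IAO charge, at B3LYP-D3(BJ)/def2-SVP. The computed bond orders include a bond order of 0.53 for C4-C8 at the transition state. C4-C8 has covered 47% of the way to its product bond order. And the three other bonds in the ring? They stand at a bond order of 1.30 for C4-C3, a bond order of 1.29 for N9-C8 and a bond order of 1.58 for C3-N9.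

Does charge separate across the breaking bond? That can be judged only by comparing each atom with itself along the path. The calculation starts with C4 with a charge of -0.29 e at the reactant end of the path and C8 with a charge of 0.02 e. Next come C4 with a charge of -0.33 e at the transition state and C8 with a charge of 0.07 e.

Where between reactant and product does the saddle point lie, and does anything intervene? This is a central transition state, and the path has a single stage.

How high is the climb? Energies are given in electronic energy at PBE0-D3(BJ)/def2-SVP//B3LYP-D3(BJ)/def2-SVP in the gas phase, unless something else is named, and a barrier is counted from the minimum at the reactant end of the path. The step costs a barrier of 37.6 kcal/mol in electronic energy above the minimum at the reactant end of the path at PBE0-D3(BJ)/def2-SVP//B3LYP-D3(BJ)/def2-SVP in the gas phase. Where does it end? The path closes with a reaction energy in electronic energy between the minima at the two ends of the path at PBE0-D3(BJ)/def2-SVP//B3LYP-D3(BJ)/def2-SVP in the gas phase that comes to -3.1 kcal/mol.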